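In `CC(C)[N:6]=[N+:8]=[N-:5].Fc1cc(F)cc([C:4]#[N:3])c1>>CC(C)[n:6]1[n:8][n:5][n:3][c:4]1-c1cc(F)cc(F)c1`, the azide nitrogen N6 carries an isopropyl group and stands next to N8, the central atom of the azide, which bears the formal positive charge. The terminal nitrogen N5 bears the formal negative charge. On the other partner, the cyano carbon C4 carries a phenyl ring with two fluorine atoms, both meta to C4, while the cyano nitrogen N3 has no substituent. As drawn, from left to right, this step is a 1,3-dipolar cycloaddition of an organic azide to a cyano group. Two bonds form, N6-C4 and N5-N3, and the product holds a ring of five atoms: N6, N8, N5, N3 and C4. How high is the saddle point between these two ends? What number does each kind of energy assign to it? And from which starting point is the count made?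

Unless the sentence names something else, read every energy as electronic energy at ωB97M-V/def2-TZVP on geometries from B3LYP-D3(BJ)/def2-SVP in the gas phase and every barrier as measured from the separated molecules. On this convention the calculation gives a 23.6 kcal/mol barrier above the separated molecules, in electronic energy at ωB97M-V/def2-TZVP//B3LYP-D3(BJ)/def2-SVP in the gas phase. Zero-point energy enters next, with a 24.4 kcal/mol barrier above the separated molecules, in electronic energy with zero-point energy at ωB97M-V/def2-TZVP//B3LYP-D3(BJ)/def2-SVP in the gas phase. Enthalpy then brings a 24.0 kcal/mol barrier above the separated molecules, in enthalpy at ωB97M-V/def2-TZVP//B3LYP-D3(BJ)/def2-SVP in the gas phase. The step to free energy yields a 36.4 kcal/mol barrier above the separated molecules, in free energy (harmonic, 1 atm) at ωB97M-V/def2-TZVP//B3LYP-D3(BJ)/def2-SVP in the gas phase. The treatment of low modes after Grimme gives each vibration an entropy between that of a harmonic oscillator and that of a free rotor, nearer the rotor the softer the vibration, and it keeps zero-point energy and enthalpy harmonic. This treatment gives a 37.8 kcal/mol barrier above the separated molecules, in free energy (low modes after Grimme, 1 atm) at ωB97M-V/def2-TZVP//B3LYP-D3(BJ)/def2-SVP in the gas phase. The standard state is the remaining setting, and the harmonic treatment comes to a 34.5 kcal/mol barrier above the separated molecules, in free energy (harmonic, 1 M) at ωB97M-V/def2-TZVP//B3LYP-D3(BJ)/def2-SVP in the gas phase. With the low modes after Grimme, the same standard state gives a 35.9 kcal/mol barrier above the separated molecules, in free energy (low modes after Grimme, 1 M) at ωB97M-V/def2-TZVP//B3LYP-D3(BJ)/def2-SVP in the gas phase.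

The count can also begin elsewhere, since the two partners form a complex at the reactant end of the path. From that minimum the climb comes out as a 28.6 kcal/mol barrier above the complex of the two partners, in electronic energy at ωB97M-V/def2-TZVP//B3LYP-D3(BJ)/def2-SVP in the gas phase. For the free energy with low modes after Grimme, the same zero gives a 30.5 kcal/mol barrier above the complex of the two partners, in free energy (low modes after Grimme, 1 M) at ωB97M-V/def2-TZVP//B3LYP-D3(BJ)/def2-SVP in the gas phase. Counted from the complex of the two partners the barrier in electronic energy at B3LYP-D3(BJ)/def2-SVP in the gas phase is 7.3 kcal/mol higher than counted from the separated molecules. The depth of the complex is no sharp number here: in a double-zeta basis close partners borrow each other's basis functions, and that lowers both the complex and the transition state by a few kcal/mol against the separated molecules.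

The path ends at the product `CC(C)n1nnnc1-c1cc(F)cc(F)c1`. The step has a reaction energy that comes to -29.7 kcal/mol between the minima at the two ends of the path, in electronic energy at ωB97M-V/def2-TZVP//B3LYP-D3(BJ)/def2-SVP in the gas phase. It also shows a reaction energy that comes to -26.0 kcal/mol between the minima at the two ends of the path, in electronic energy at B3LYP-D3(BJ)/def2-SVP in the gas phase.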